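Start with what the drawing puts around the reacting atoms: `O=[C:9]1[C@H:1]2[CH:11]=[CH:7][C@@H:4]([O:10]1)[CH:8]=[CH:5]2>>O=[C:9]=[O:10].[cH:1]1[cH:11][cH:7][cH:4][cH:8][cH:5]1`. The step drawn here, read from left to right, is a retro-Diels-Alder loss of carbon dioxide from the bicyclic adduct of a 2-pyrone and an alkyne.

What do you have on the left? One bicyclic molecule, with C1 and C4 as its bridgeheads and three bridges of two atoms each running between them. One bridge is C11-C7, drawn as a double bond. A second is C5-C8, also drawn double. The third is the ester group, made of C9 and O10, and C9 also carries a carbonyl oxygen. Each pair of bridges closes a six-membered ring, so you count three such rings.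

What sits on the bridgeheads? C1 bears one hydrogen, the carbonyl carbon C9, and the alkene carbons C11 and C5. C4 bears one hydrogen, the ester oxygen O10, and the alkene carbons C7 and C8. The ester bridge is therefore tied through carbon at one end and through oxygen at the other. Each of the four alkene carbons carries one hydrogen.

Which bonds must change? Two bonds break: C1-C9 and C4-O10. Each joins a bridgehead to the ester bridge, and their loss frees that bridge as one small molecule. In it O10-C9 rises to a double bond, and C9 now bears two double bonds to oxygen.

And the carbon bridges? C1-C11, C1-C5, C7-C4 and C4-C8 are drawn single on the left, and each gains double-bond character. C11-C7 and C5-C8 are drawn double on the left, and they become ring bonds of benzene. What is new on the right is the aromaticity of that closed carbon ring of six, where C1 and C4 each bear one hydrogen and two ring neighbours.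

Both barriers count from the reactant at its lowest located minimum, at B3LYP-D3(BJ)/def2-SVP, with geometries and harmonic frequencies of that level, as an ideal gas at 298.15 K and 1 atm; in this class one molecule passes through the saddle point. From electronic to Gibbs free energy a barrier adds three changes: zero-point energy, thermal enthalpy, and entropy times minus the temperature. This reaction's barrier: 13.9 kcal/mol in electronic energy, 12.1 kcal/mol in free energy; the correction is -1.8 kcal/mol. One molecule keeps its translation and nearly all its rotation: the entropy term alone comes to -0.4 kcal/mol. Over 163 counted reactions of the class: a median of -1.9 kcal/mol, -2.2 kcal/mol to -1.5 kcal/mol for four in five; here it lies inside that range. Among these reactions a correction of -1.9 kcal/mol brought the electronic barrier to the one in free energy, within a margin of 0.4 kcal/mol, in at least four cases in five. For this reaction the median correction gives 12.0 kcal/mol, the computed barrier 12.1 kcal/mol: a gap of 0.1 kcal/mol, inside the margin.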